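Which bonds have to be made and which broken, and between which atoms, when you read this reaction from left to right: `Fc1ccc([C:9]#[N+:5][CH2-:2])cc1.C[C:3]#[C:6]c1ccco1>>C[C:3]1=[C:6](c2ccco2)[C:9](c2ccc(F)cc2)=[N:5][CH2:2]1`?

As drawn, from left to right, this step is a 1,3-dipolar cycloaddition of a nitrile ylide to an alkyne.

Take the new bonds one at a time. C9-C6 forms: C9 is the ylide carbon that carries the para-fluorophenyl ring, with the fluorine opposite the point of attachment, and C6 is the alkyne carbon that carries the furan ring through the ring carbon next to oxygen. C2-C3 forms as well: C2 is the methylene end of the ylide, and C3 is the alkyne carbon that carries the methyl group.

And what is broken? No pair of atoms comes apart as drawn. C6-C3, a triple bond in the alkyne, stands as a double bond in the product, and the carbon-nitrogen triple bond of the ylide also stands as a double bond there.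

Where do the new bonds leave the atoms? N5 lies between C2 and C9, so C2, C3, C6, C9 and N5 make up a five-membered ring in the product. What about the charges? You see a positive charge on N5 and a negative charge on C2 in the ylide, and the product carries no formal charge.

Every structure stays as optimised in the gas phase; a solvent model changes the energy alone; every barrier is taken from the separated molecules; all barriers rest on electronic energies from B3LYP-D3(BJ)/def2-SVP. The barrier of this step is 5.4 kcal/mol in the gas phase, 6.5 kcal/mol in a conductor-like polarizable continuum model of toluene; that makes a shift of +1.1 kcal/mol. With 305 steps of this class counted, a median shift of +1.0 kcal/mol is found, and a span of +0.6 kcal/mol to +1.4 kcal/mol for eight of ten; this step belongs to those counted and lies within that span. If a further step of this class is in question, add 1.0 kcal/mol to its barrier in the gas phase to estimate the one in the conductor-like model of toluene; the margin on that is 0.4 kcal/mol (so far does the span reach from its median); what the margin covers is the shift's spread among the counted steps, not a model's error. Carried out on this step, the rule gives 5.4 kcal/mol plus 1.0 kcal/mol, that is 6.4 kcal/mol, and the calculation in the conductor-like model of toluene has 6.5 kcal/mol; the gap, 0.1 kcal/mol, lies inside the margin; the barrier in the gas phase, left as it is, lies 1.1 kcal/mol from the value computed in the conductor-like model of toluene.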